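In `C[N:2](N)[C:8](=O)[N:6]=[C:7](N)N>>C[N:2](N)[C:7](N)(N)[N:6]=[C:8]=O`, which bonds have to change, and how far does the barrier of this step depend on the kind of calculation behind it?

Start with the bonds to be made and broken: N2-C7 has to form and N2-C8 has to break. This step is classed by the bonds that change in it: a carbon-nitrogen bond forms, a carbon-nitrogen bond breaks, a carbon-nitrogen single bond becomes a double bond and a carbon-nitrogen double bond becomes a single bond; the other members are steps that start from one molecule, taken from a public data set and computed anew, that share this pattern. For the class it counts which bonds change and which of them share an atom, nothing else in the molecule; no member has more than 10 non-hydrogen atoms.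

Now read the reactant atom by atom. N2 carries a methyl group and an amino group, and its third bond goes to C8. C8 is a carbonyl carbon, with N6 as its other neighbour. N6 carries no hydrogen and is double-bonded to C7, and C7 carries two amino groups. N2 and C7 are the two ends of the chain N2, C8, N6, C7, three bonds apart, and the new bond joins those two ends. At the saddle point the reacting atoms form a ring of four atoms. On the way to the product, C7-N6 drops to a single bond and C8-N6 rises to a double bond. New in the product is the bond from C7 to N2, which gives C7 four single bonds to nitrogen, and an isocyanate group, with C8 bearing N6 and the oxygen.

Counted from the minimum at the reactant end of the path: electronic energies, gas phase, geometries from B3LYP-D3(BJ)/def2-SVP throughout. This step's barrier is 30.7 kcal/mol at M06-2X/def2-TZVP and 29.6 kcal/mol at ωB97M-V/def2-TZVP: it moves by -1.1 kcal/mol. The class's own record, 116 steps computed alike: a median move of -1.6 kcal/mol, eight of ten from -2.4 kcal/mol to -0.6 kcal/mol: this step lies inside that span. For a next step of this class computed alike, add the class's median to its barrier at M06-2X/def2-TZVP and allow 1.0 kcal/mol either way for the barrier at ωB97M-V/def2-TZVP: in the class itself that held for eight of ten or more of the steps. For this step the sum of 30.7 kcal/mol and the median is 29.1 kcal/mol; the barrier at ωB97M-V/def2-TZVP is 29.6 kcal/mol, 0.5 kcal/mol away, within the allowance; without the median the distance is 1.1 kcal/mol. This step is one of the 116 steps counted.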